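The methyl member: `C/[CH:5]=[N+:7](/C)[O-:1].O=C1OC[CH:3]=[CH:6]1>>C[C@@H:5]1[N:7](C)[O:1][C@@H:6]2C(=O)OC[C@H:3]12`

The vinyl member: `C=C/[CH:5]=[N+:7](/C)[O-:1].O=C1OC[CH:3]=[CH:6]1>>C=C[C@H:5]1[N:7](C)[O:1][C@H:6]2C(=O)OC[C@@H:3]12`

The two reactions shown share their class: either one, taken from left to right as drawn, is a 1,3-dipolar cycloaddition of a nitrone to an alkene.

Same in both reactions: the alkene partner, a ring of five atoms (four carbons and one oxygen) with a double bond between C3 and C6 and the ring carbonyl carbon next to C6; and the nitrone core, with O1 on N7 and N7 double-bonded to C5. So the left-hand side of the methyl member is that alkene plus the nitrone with a methyl group on C5, and the left-hand side of the vinyl member is that alkene plus the nitrone with a vinyl group on C5. Each right-hand side is one molecule with two fused rings.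

Both reactions make the same changes. C5-C3 forms and O1-C6 forms, closing a new ring of five atoms (O1, N7, C5, C3, C6) that shares C3 and C6 with the alkene's ring. C5-N7 drops to a single bond, and C3-C6 drops to a single bond. The formal charges on N7 and O1 are gone on the right.

The one changed group is the one on C5: methyl in the methyl member, vinyl in the vinyl member. It sits directly on an atom whose bonds change: on the left, on the carbon double-bonded to N7; on the right, on the ring carbon bonded to N7 and C3.

Lower means further towards the negative; at 1.0 kcal/mol or less apart, two reaction energies are too close to call; structures are not part of the comparison: reactants and products are those optimised at B3LYP-D3(BJ)/def2-SVP for both levels; gas phase and electronic energy are common to the four reaction energies; both reaction energies are defined alike: the difference between the separate, relaxed molecules of the two sides, with the left-hand side subtracted.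

At B3LYP/def2-SVP the reaction energy of the methyl member is -16.4 kcal/mol and that of the vinyl member -10.4 kcal/mol: the methyl member is lower in reaction energy by 6.0 kcal/mol.

At B3LYP-D3(BJ)/def2-SVP, -24.0 kcal/mol is computed as the reaction energy of the methyl member, -19.0 kcal/mol as that of the vinyl member: a difference of 5.0 kcal/mol, and the methyl member lies lower.

The vinyl member's reaction energy less the methyl member's equals the energy of an exchange on paper, in which the vinyl member's reaction runs forwards and the methyl member's backwards.

Putting B3LYP-D3(BJ)/def2-SVP in place of B3LYP/def2-SVP shifts the methyl member's reaction energy by -7.6 kcal/mol and the vinyl member's by -8.6 kcal/mol; the difference between the two changes by 1.0 kcal/mol, from +6.0 kcal/mol to +5.0 kcal/mol.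

The count for this class covers 542 pairs built from 654 reactions: signs aside, the median is 7.2 kcal/mol for a reaction energy's shift and 0.6 kcal/mol for a difference's change, and 1.2 kcal/mol bounds the change in eight pairs out of ten; of 382 pairs with a lower member at B3LYP/def2-SVP, that member is still the lower at B3LYP-D3(BJ)/def2-SVP in 344, the other one in 2, and the call is too close in 36; the pairs counted for the class include this pair.

If a further pair from the class is to be judged, the difference at B3LYP/def2-SVP is kept as the estimate at B3LYP-D3(BJ)/def2-SVP, with 1.2 kcal/mol either way covering eight cases out of ten; the lower member stays the lower in 344 of 382 pairs that can be ranked; one reaction energy alone shifts by 7.2 kcal/mol in the median, at least double the 0.6 kcal/mol of a difference; the accuracy of either level is not what these counts test.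

The rule, applied to this pair, misses by 1.0 kcal/mol, within the 1.2 kcal/mol allowed; at B3LYP/def2-SVP as at B3LYP-D3(BJ)/def2-SVP, the lower reaction energy belongs to the methyl member.

How often such an estimate holds was counted on some computed cases of the class; for further cases it may hold less often.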